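`[CH:9]#[N+:8][S-:2].C[C:5](C)=[CH:1]c1ncco1>>C[C:5]1(C)[CH:9]=[N:8][S:2][C@@H:1]1c1ncco1`

`[CH:9]#[N+:8][S-:2].C[C:5](C)=[CH:1]C=O>>C[C:5]1(C)[CH:9]=[N:8][S:2][C@@H:1]1C=O`

Read from left to right, both reactions drawn here are of one class: each is a 1,3-dipolar cycloaddition of a nitrile sulfide to an alkene.

One group separates the two drawings: C1 of the alkene carries an oxazol-2-yl ring in the oxazol-2-yl member and a formyl group in the formyl member. The nitrile sulfide is the same molecule in both. Its C9 bears one hydrogen and is triply bonded to N8; N8 carries the positive charge and is joined to S2, which carries the negative charge. Each alkene has the double bond C5-C1, with two methyl groups on C5 and one hydrogen plus the changed group on C1. Two bonds form in both members: C9-C5 joins the carbon end of the nitrile sulfide to the dimethyl-substituted carbon, and S2-C1 joins its sulfur end to the other alkene carbon. No bond breaks outright. C5-C1 drops to a single bond, and C9-N8, drawn triple in the nitrile sulfide, is drawn double in the product. The changed group is attached directly to C1, an atom where a new bond forms. Each product is a five-membered ring of S2, N8, C9, C5 and C1. It keeps the two methyl groups on C5 and carries the oxazol-2-yl ring or the formyl group on C1.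

Which barrier is the lower is said only for gaps over 1.0 kcal/mol; the two barriers have one kind of zero: the separated molecules; both kinds of energy rest on the geometries computed at B3LYP-D3(BJ)/def2-SVP, and the harmonic frequencies are computed there too; every barrier below is computed at B3LYP-D3(BJ)/def2-SVP in the gas phase; a free energy here means 298.15 K and an ideal gas at 1 atm for every molecule; the free energy, unlike the electronic energy, counts that two separate molecules give up free motion to reach one saddle point. In electronic energy one finds a barrier of 5.7 kcal/mol for the oxazol-2-yl member and of 4.2 kcal/mol for the formyl member; the gap is 1.5 kcal/mol, and the lower barrier is the formyl member's. In free energy the barrier is 18.2 kcal/mol for the oxazol-2-yl member and 17.1 kcal/mol for the formyl member; between the two lies a gap of 1.1 kcal/mol, the formyl member being the lower. Between electronic energy and free energy the two barriers move by +12.5 kcal/mol (the oxazol-2-yl member) and +12.9 kcal/mol (the formyl member); the formyl member's barrier less the oxazol-2-yl member's makes a gap of -1.5 kcal/mol before the change and of -1.1 kcal/mol after, a move of 0.4 kcal/mol. Over 522 counted pairs, made of 364 reactions of this class, a barrier's move has a median size of 13.0 kcal/mol, a gap's move one of 0.5 kcal/mol, and eight of ten gaps move by no more than 1.0 kcal/mol; among the 284 pairs with a called gap in electronic energy the order is the same in free energy for 229, the other way round for 1 and too close to call for 54; this pair is among those counted. Where a further pair of the class comes in, the gap in free energy is usually found within 1.0 kcal/mol of the gap in electronic energy; the barriers themselves move at least twice as far: 13.0 kcal/mol in the median against 0.5 kcal/mol; these numbers leave aside how near the harmonic treatment comes to the truth. This pair's own move of the gap, 0.4 kcal/mol, lies within the 1.0 kcal/mol of eight in ten; and the order stands: the lower barrier is the formyl member's in electronic energy and in free energy.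

How often such an estimate holds was counted on some computed cases of the class; for further cases it may hold less often.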